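Here is the step we take today, up on the board: `[F:8][C:2][F:5].CC[C:9]#[C:6]c1ccccc1Cl>>CC[C:9]1=[C:6](c2ccccc2Cl)[C@@:2]1([F:8])[F:5]`. On seeing these structures the forecaster thought that the two fluorine atoms on C2 would make this carbene far less reactive than one with heavier halogens. The step drawn here, read from left to right, is an addition of a singlet carbene to an alkyne (a cyclopropene forms). Partner A is `[F:8][C:2][F:5]`, which bears C2, F5 and F8, and partner B is `CC[C:9]#[C:6]c1ccccc1Cl`, which bears C6 and C9.

Let us read the drawing together, as you can with no computer at hand. C2 carries its two fluorine atoms and has no other neighbour. C9 bears the ethyl group and C6 bears the ortho-chlorophenyl ring. A triple bond joins C9 and C6 on the left, and a double bond joins them on the right. Two bonds form, C2-C9 and C2-C6. The product is drawn with a three-membered ring.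

So what would you forecast from that alone? The forecaster reasoned that the fluorine atoms would feed lone-pair density into the empty orbital of the carbene. It argued that a triple bond should be a weaker donor than a double bond, which would make the alkyne a poorer partner. How high, then? The forecaster expected a real barrier even though the reaction should release a lot of energy.

And the two forming bonds? The forecaster reasoned that the aryl ring should stabilize partial positive character at C6 better than the ethyl group could at C9. It expected C2 to stand closer to C6 and farther from C9. And the look of the transition state? The forecaster concluded that it should be early, with both forming bonds still long compared with the product.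

Now open the calculation. Start with the frontier orbitals of the two partners. Partner B offers the HOMO of partner B at -6.3 eV at B3LYP-D3(BJ)/def2-SVP, and partner A offers the LUMO of partner A at -2.4 eV at B3LYP-D3(BJ)/def2-SVP. The gap from the HOMO of partner B to the LUMO of partner A at B3LYP-D3(BJ)/def2-SVP, 3.9 eV, is smaller than the gap from the HOMO of partner A to the LUMO of partner B at B3LYP-D3(BJ)/def2-SVP, 7.1 eV.

What about the energies? Barriers are counted from the separated molecules; unless something else is named they are given in electronic energy, in the gas phase, at ωB97M-V/def2-TZVP//B3LYP-D3(BJ)/def2-SVP. For the whole step the calculation has a reaction energy in electronic energy between the separate, relaxed molecules of the two sides at ωB97M-V/def2-TZVP//B3LYP-D3(BJ)/def2-SVP in the gas phase that comes to -52.2 kcal/mol. And the climb to the transition state? One figure to note is a 5.3 kcal/mol barrier in electronic energy above the separated molecules at ωB97X-D/def2-TZVP//B3LYP-D3(BJ)/def2-SVP in the gas phase. The figure we compare against is a 5.1 kcal/mol barrier in electronic energy above the separated molecules at ωB97M-V/def2-TZVP//B3LYP-D3(BJ)/def2-SVP in the gas phase. The blind forecast of 14.0 kcal/mol for the barrier in electronic energy above the separated molecules at ωB97M-V/def2-TZVP//B3LYP-D3(BJ)/def2-SVP in the gas phase lies 8.9 kcal/mol over the calculated value.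

Now to the geometry. Is this a true saddle point? The optimised structure has a single imaginary frequency of 321i cm-1. Here you find C2-C9 at 2.04 Å at the transition state. The forecast of 2.55 Å for C2-C9 is 0.51 Å longer than the calculated value. Then comes C2-C6 at 2.51 Å. The forecast of 2.25 Å for C2-C6 is 0.26 Å shorter than the calculated value. For scale, take C2-C9 at 1.45 Å at the product end of the path and C2-C6 at 1.45 Å.

What does the motion in that mode look like? C2-C9 makes up 82% of the stretching of the two forming bonds in the imaginary mode, and C2-C6 makes up 18% of the stretching of the two forming bonds in the imaginary mode. Now follow the path from end to end: along the path the bonds change in one stage, and along the path C2-C9 changes before C2-C6.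

How far have charge and bonds moved by the saddle point? By bond order is meant the Wiberg bond order in the IAO basis, by charge the IAO charge, at B3LYP-D3(BJ)/def2-SVP. Take the charge: partner B has given up 0.14 e of charge at the transition state, and partner A has taken up 0.14 e of charge at the transition state. The old triple bond stands with a bond order of 2.40 for C9-C6 at the transition state. Around C2 the structure keeps a bond order of 1.06 for F8-C2 and a bond order of 1.05 for C2-F5. For the forming bonds you read a bond order of 0.35 for C2-C9 and a bond order of 0.24 for C2-C6. C2-C9 has covered 33% of the way to its product bond order, and C2-C6 has covered 21% of the way to its product bond order. The same structure has a synchronicity of 0.79 at the transition state. On average the two forming bonds stand at 27% of their change in bond order at the transition state. The blind forecast that the transition state would be early holds: this is an early transition state.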